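Here is the step a student brought: `[Au+:5]<-1(<-[C:2](#[C:3]1C)c1ccc(-c2ccc3c(cc(cn3)-c3noc(CC)n3)c2)cc1[NH2:4])<-[C:1]1N(C)C(=C(C)N1C)C>>[Au:5]([C:2]1=[C:3]([NH2+:4]c2c1ccc(c2)-c1ccc2ncc(-c3nc(CC)on3)cc2c1)C)<-[C:1]1N(C)C(C)=C(C)N1C`. What does it cost N4 to reach C3? Start at the ethyl group, which sits on an oxadiazole ring. That ring is bonded to the pyridine half of a quinoline, and the benzene half of the quinoline is bonded to an aniline ring. On the aniline ring, N4 is an amino group, and the neighbouring ring carbon carries C2. C2 is triple-bonded to C3, C3 carries a methyl group, and this pair of carbons brings us to the metal, with Au5 holding both side-on. In the starting complex Au5 holds a tetramethyl imidazolylidene carbene. The step is the closure of a five-membered ring by a neighbouring heteroatom on a gold-bound alkyne. As the drawing has it, C3-N4 forms, and Au5-C3 breaks. The neural network potential OrbMol v2 supplied both geometries and energies. The complex bears a single positive charge in all, with no counterion.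

The forecaster was given the structures, the type of step, the method and a remark on the start, but no number. The forecaster pictured the cationic metal holding the alkyne side-on, and judged that the electron-rich carbene made the metal a somewhat weaker electrophile but would steady the vinyl gold once the metal slipped onto C2. It took the methyl on C3 as a slight hindrance to attack and also as a help to that carbon in carrying positive charge. The forecaster judged N4 only a moderate nucleophile, its lone pair partly delocalised into the ring, and reasoned that the ortho geometry held it away from C3, forcing a strained approach while the nitrogen pyramidalised and rotated out of conjugation. From that it expected a moderate barrier. The product, a fused ring with a tetrahedral ammonium nitrogen, lacked full pyrrole aromaticity and kept its charge on an acidic nitrogen, but the forecaster reckoned the new carbon-nitrogen bond and the strong gold-vinyl bond would offset that cost, leaving the step slightly downhill with the distant quinoline-oxadiazole arm a spectator. It placed the saddle point fairly central to slightly late, with the metal already slipped well toward C2.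

Now to the student's question. OrbMol v2 imitates ωB97M-V/def2-TZVPD; a small network taught at that level on similar steps corrected its electronic energies. The electronic energies hold no zero-point energy. Counting starts at the first minimum, in gas-phase electronic energy. N4 reaches C3 over a 13.1 kcal/mol barrier. A single starting conformer underlies the barrier. For the barrier the guess stood at 15.0 kcal/mol, 1.9 kcal/mol too high. The end lies 8.3 kcal/mol below the start. On end minus start the forecaster gave -2.0 kcal/mol, which is 6.3 kcal/mol too high.

Now follow the new bond and the metal. At the saddle point C3-N4 is 2.31 Å, at the end 1.52 Å. For C3-N4 in the transition state the forecast stood at 2.00 Å, 0.31 Å too short. Au5-C3 goes from 2.23 Å through 2.69 Å in the transition state to 3.06 Å. On Au5-C3 at the transition state the forecaster said 2.70 Å, which is 0.01 Å too long. Au5-C2 reads 2.09 Å at the saddle point, against 2.22 Å at the start and 2.05 Å at the end. At the transition state C2-C3 stands at 1.26 Å; it is 1.23 Å at the start and 1.34 Å at the end. At the start the angle Au5-C2-C3 is 75°, at the transition state 104°, at the end 128°. The angle C1-Au5-C2 runs from 176° at the saddle to 178° at the end. The other steps of the cycle were not computed.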